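Question: for the loss of carbon monoxide from `C#C[C@@H](O)C=O`, how high is the barrier, how long are the breaking bonds at the transition state, and where on the path does that transition state lie?

The forecaster could see the structures, the list of bonds that change, and the level and medium asked for; no computed number was available to it. The labelled reaction is `O[C@H:6]([C:7]#[CH:4])[CH:9]=[O:1]>>[O+:1]#[C-:9].O[CH:6]=[C:7]=[CH2:4]`. Read off the drawing, the aldehyde carbon C9 carries the hydrogen H9 and the oxygen O1 and is joined to the carbinol carbon C6. C6 also bears the hydroxyl group and the alkyne carbon C7, and C7 is joined to the terminal carbon C4. In the step, C9-H9 breaks, C6-C9 breaks and C4-H9 forms. C9 and O1 leave as `[C-:9]#[O+:1]`, and the three-carbon remainder becomes `[CH2:4]=[C:7]=[CH:6]O`. The atoms H9, C9, C6, C7 and C4 make up a five-membered ring at the transition state, with O1 outside it.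

The forecaster reasoned that this ring would force the migrating hydrogen onto a bent trajectory, so that the barrier should be high. It reasoned that the hydroxyl group on C6 would not change the demand. In the forecaster's view, an aldehyde's bond to hydrogen and a carbon-carbon single bond would both have to be substantially broken at the same transition state, while the compensating gains would be only partly realised there. The forecaster argued that turning an alkyne into an allene should cost energy and that expelling carbon monoxide should cost energy too. The forecaster concluded that the transition state should sit toward the products. Both breaking bonds were expected to be clearly stretched there.

Now the calculation, beginning with geometry. The bond from C9 to its hydrogen starts with C9-H9 at 1.11 Å at the reactant end of the path. The optimised saddle point has C9-H9 at 1.36 Å at the transition state. The forecast of 1.45 Å for C9-H9 is 0.09 Å longer than the calculated value and counts as a hit. The carbon-carbon bond to the departing carbonyl carbon comes next, with C6-C9 at 1.53 Å at the reactant end of the path. At the saddle point the structure shows C6-C9 at 2.00 Å at the transition state. On this distance, the forecast of 2.05 Å for C6-C9 is 0.05 Å longer than the calculated value and counts as a hit. The new bond to the alkyne terminus stands with C4-H9 at 1.48 Å, and C4-H9 at 1.10 Å at the product end of the path is its final value. The vibrational analysis of the saddle point yields a single imaginary frequency of 1209i cm-1. In that mode, of the stretching of the three forming and breaking bonds in the imaginary mode, C4-H9 makes up 56%, and of the stretching of the three forming and breaking bonds in the imaginary mode, C9-H9 makes up 42%.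

The position on the path is a matter of bond orders; by bond order is meant the Wiberg bond order in the IAO basis, by charge the IAO charge, at B3LYP-D3(BJ)/def2-SVP. For the hydrogen's old bond, C9-H9 has covered 40% of the way to its product bond order at the transition state. For its new bond, C4-H9 has covered 37% of the way to its product bond order. For the carbon-carbon bond, C6-C9 has covered 50% of the way to its product bond order. Over these bonds, the three forming and breaking bonds have made 43% of their change in bond order on average, and the calculation assigns a synchronicity of 0.91 at the transition state. Along the path the bonds change in one stage. The blind forecast that the transition state would be late does not hold: the transition state is central.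

The energies remain. As the convention, the level is ωB97M-V/def2-TZVP//B3LYP-D3(BJ)/def2-SVP in the gas phase and the energies are given in electronic energy, unless something else is named; a barrier is counted from the minimum at the reactant end of the path. The two ends of the path are separated by a -4.9 kcal/mol reaction energy in electronic energy between the minima at the two ends of the path at ωB97M-V/def2-TZVP//B3LYP-D3(BJ)/def2-SVP in the gas phase. The forecaster's expectation that the step would cost energy overall does not hold between these minima at this level. The climb to the saddle point comes out as a barrier of 45.7 kcal/mol in electronic energy above the minimum at the reactant end of the path at ωB97M-V/def2-TZVP//B3LYP-D3(BJ)/def2-SVP in the gas phase. For this height, the blind forecast of 62.0 kcal/mol for the barrier in electronic energy above the minimum at the reactant end of the path at ωB97M-V/def2-TZVP//B3LYP-D3(BJ)/def2-SVP in the gas phase lies 16.3 kcal/mol over the calculated value.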